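A: `Oc1c[cH:3][nH:6][cH:8]1>>OC1=[C-:8][NH2+:6][CH:3]=C1` is the first reaction, `C[CH:12](O)[CH:1](O)[CH:5](N)[O:11]O>>C[CH:12](O)[CH:5](N)[CH:1](O)[O:11]O` the second.
A: The first reaction starts from `Oc1c[cH:3][nH:6][cH:8]1`. It is a pyrrole, a ring of five atoms with one nitrogen, and it bears a hydroxyl group on a ring carbon. N6 is the ring nitrogen and carries one hydrogen of its own. C8 and C3 are the two ring carbons bonded to N6. C8 stands between N6 and the hydroxyl-bearing carbon, and it holds H8.
B: Name the bonds at H8 that change.
A: C8-H8 breaks and N6-H8 forms. H8 moves from a carbon to the neighbouring nitrogen, one atom along the ring. Nothing else is drawn as made or cut, and the ring stays closed.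
B: Then look at the charges on C8 and N6 in `OC1=[C-:8][NH2+:6][CH:3]=C1`.
A: C8 is left with no hydrogen and a formal negative charge. N6 now holds two hydrogens and a formal positive charge. The molecule as a whole stays neutral and the hydroxyl group is untouched. The two double bonds are drawn localised, one from C8 to the hydroxyl-bearing carbon and one from C3 to the carbon beside it.
B: C3 keeps its hydrogen and its place next to N6.
A: All barriers here stand at ωB97M-V/def2-TZVP on geometries from B3LYP-D3(BJ)/def2-SVP in the gas phase; each barrier is counted from the minimum at the reactant end of the path. Temperature 298.15 K; zero-point and thermal terms from a frequency calculation at B3LYP-D3(BJ)/def2-SVP. The barrier of the first reaction, kind by kind, in kcal/mol: 82.8 (electronic energy), 79.7 (with zero-point energy), 79.5 (enthalpy), 79.8 (free energy, harmonic, 1 atm), 79.8 (free energy, low modes after Grimme, 1 M).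
B: Now the chain, starting at its methyl group.
A: The second reaction starts from `C[CH:12](O)[CH:1](O)[CH:5](N)[O:11]O`. A methyl group is bonded to C12, which bears a hydroxyl group. C12 is bonded to C1, which bears another hydroxyl group. C1 is bonded to C5, the end of the carbon chain. C5 bears an amino group and, through O11, a hydroperoxy group.
B: Which bonds change at C1 and C5?
A: C1-C12 breaks and C5-C12 forms; C5-O11 breaks and C1-O11 forms. C1 and C5 stay joined. At the transition state the reacting atoms C5, C12, C1 and O11 form a ring of four atoms.
B: In `C[CH:12](O)[CH:5](N)[CH:1](O)[O:11]O` the amino carbon C5 is now inside the chain.
A: Yes. C5 with its amino group stands between C12 and C1. C1 has become the chain end and bears its hydroxyl group and the hydroperoxy group on one carbon. The methyl, hydroxyl and amino groups stay on the carbons that held them.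
A: The barrier of the second reaction, kind by kind, in kcal/mol: 82.3 (electronic energy), 78.2 (with zero-point energy), 78.8 (enthalpy), 76.8 (free energy, harmonic, 1 atm), 77.2 (free energy, low modes after Grimme, 1 M). Moving the standard state from 1 atm to 1 M leaves both free-energy barriers as they are: in each reaction one species goes in and one saddle point comes out. The low modes' treatment after Grimme moves the first reaction's barrier by 0.0 and the second's by +0.4 kcal/mol in the last step, apart from the standard state.
B: Set the hydroxyl groups, the nitrogens and the skeletons side by side.
A: Both molecules carry hydroxyl groups and one nitrogen, and both keep their formula from start to end. The pyrrole is a ring with double bonds; the chain is open and drawn with single bonds alone. The pyrrole's product is drawn with two formal charges, the chain's product with none. In the pyrrole one bond forms and one breaks; in the chain two form and two break. The pyrrole has five bonds to hydrogen: three on carbon, one on nitrogen, one on oxygen. The chain has eleven: six on carbon, two on nitrogen, three on oxygen.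
A: Read off the drawings, in the first reaction a hydrogen is among the atoms whose bonds form or break, in the second reaction none is; both start from one molecule and end as one.
B: H8 is the hydrogen meant.
A: Chain and pyrrole in turn: zero-point energy shifts the second reaction's barrier by -4.1 and the first reaction's by -3.1 kcal/mol; 1.0 kcal/mol lies between the two steps, and the lower one is the second reaction's.
B: With the bonds to hydrogen counted, the first reaction has five modes above 2,500 cm-1 in the reactant and four at the saddle point; the second has eleven and eleven; in both the first count equals the number of bonds to hydrogen atoms.
A: Sorted along the same line, of the two zero-point steps the modes above 2,500 cm-1 give -4.9 in the first reaction and -0.7 kcal/mol in the second, 4.2 kcal/mol apart, the lower in the first reaction; all other modes together give +1.8 in the first and -3.4 kcal/mol in the second.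
B: The hydroxyl-bearing pyrrole moves a hydrogen and the chain moves carbon and oxygen; against the run of pairs of this kind, of which 79 in 100 show it, the reaction with a hydrogen among the atoms whose bonds form or break does not have the lower zero-point step.
A: Placed among its relatives, the first reaction's zero-point step, -3.1 kcal/mol, lies at the last tenth of the 624 reactions from one molecule, where a hydrogen goes from carbon to nitrogen: median -3.9, first and last tenth -4.9 and -3.1 kcal/mol.
B: Now the chain with its hydroperoxy group: among the 2,894 reactions from one molecule with no hydrogen among the atoms whose bonds form or break, whose changing bonds close a ring of four, the zero-point step has a median of -1.9 and its first and last tenth at -3.3 and -0.8 kcal/mol: the second reaction's, -4.1 kcal/mol, lies below the first.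
A: Pyrrole and chain side by side once again: the two barriers, within 1.0 kcal/mol of each other in electronic energy, lie 2.6 kcal/mol apart in free energy (low modes after Grimme, 1 M), the first reaction's the higher.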